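Start with the step as drawn, `C[C:7](C)=[N+:3](c1cc(F)cc(F)c1)[BH3-:4]>>C[CH:7](C)[N:3](c1cc(F)cc(F)c1)[BH2:4]`: the bond H4-C7 has to form, and B4-H4 has to break. As drawn, from left to right, this step is a hydride shift from boron to carbon in the Lewis adduct of a borane and an imine. The step starts from the Lewis adduct of the borane and the imine, and the B-N bond stays; the saddle point and the path are computed here for that adduct alone, in the gas phase.

Now read the left-hand structure with me. What sits on the reacting atoms? B4 carries three hydrogens, H4 among them, and a formal negative charge. N3 carries a formal positive charge and a phenyl ring with two fluorine atoms. It is bonded to B4 and double-bonded to C7, and C7 bears two methyl groups. B4 and C7 are therefore both neighbours of N3, and H4 has to travel from one to the other. On the right-hand side, C7-N3 drops to a single bond.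

What do you want to know next? How far apart are the atoms at the saddle point, and how much of the change has happened there? The optimised structure has lengths of 1.99 Å for H4-C7 and 1.25 Å for B4-H4 at the transition state. Compare the ends of the path, with a B4-H4 distance of 1.23 Å at the reactant end of the path and an H4-C7 distance of 1.10 Å at the product end of the path.

How far has each bond come? Here, by bond order is meant the Wiberg bond order in the IAO basis, by charge the IAO charge, at B3LYP-D3(BJ)/def2-SVP. H4-C7 stands at 7% of its change in bond order at the transition state, and B4-H4 stands at 14% of its change in bond order. On average the two forming and breaking bonds stand at 11% of their change in bond order, and the transition state is early. Around N3, the calculation places C7-N3 with a bond order of 1.37 at the transition state and B4-N3 with a bond order of 0.70. As for the whole route, the path has a single stage.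

Where does the charge go on the way there? For the hydrogen in transit, you find -0.03 e on H4 at the reactant end of the path and 0.00 e on H4 at the transition state. At the receiving carbon, you find 0.24 e on C7 at the reactant end of the path and 0.31 e on C7 at the transition state.

So how high is the climb? Note the convention: unless something else is named, an energy here is a free energy (low modes after Grimme, 1 atm) at M06-2X/def2-TZVP on geometries from B3LYP-D3(BJ)/def2-SVP in the gas phase and a barrier is counted from the minimum at the reactant end of the path. The calculation gives a barrier of 24.5 kcal/mol above the minimum at the reactant end of the path, in free energy (low modes after Grimme, 1 atm) at M06-2X/def2-TZVP//B3LYP-D3(BJ)/def2-SVP in the gas phase.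

And where does the step end? You arrive at a reaction energy that comes to -22.4 kcal/mol between the minima at the two ends of the path, in free energy (low modes after Grimme, 1 atm) at M06-2X/def2-TZVP//B3LYP-D3(BJ)/def2-SVP in the gas phase.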